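How far have the two new bonds come when this step reaches its transition state, and what does that point cost? The step as drawn is `FC(F)[C:8]#[N+:2][S-:4].C/[N:5]=[CH:3]/CCC#N>>C[N:5]1[S:4][N:2]=[C:8](C(F)F)[C@H:3]1CCC#N`. As drawn, from left to right, this step is a 1,3-dipolar cycloaddition of a nitrile sulfide to an imine. This way round is one of two ways in which these two partners could add; calculation alone does not settle which way such partners take in an experiment. In the drawing, partner A is `FC(F)[C:8]#[N+:2][S-:4]`, which bears N2, S4 and C8, and partner B is `C/[N:5]=[CH:3]/CCC#N`, which bears C3 and N5.

Two bonds form, C8-C3 and S4-N5, so that C8 and S4 of partner A meet C3 and N5 of partner B. The product holds a five-membered ring. C8-N2, drawn triple in partner A, stands double in the product, and C3-N5 drops to a single bond. Partner A places a formal positive charge on N2 and a formal negative charge on S4, and a difluoromethyl group sits on C8. In partner B, a methyl group sits on N5, while C3 bears a hydrogen and a chain of two methylene units that ends in a cyano group. Does the path pass through an intermediate, or does one saddle point carry both new bonds? How far does each bond get there, and what happens to the charge on S4?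

The path runs in one stage. The optimised saddle point has 2.13 Å for C8-C3 and 2.55 Å for S4-N5 at the transition state. At the other end of the path, the ring holds C8-C3 measuring 1.54 Å at the product end of the path and S4-N5 measuring 1.76 Å. The charges are IAO charges and the bond orders are of Wiberg's kind, in the IAO basis, at B3LYP-D3(BJ)/def2-SVP. In these terms, the bond order of S4-N5 at the transition state, 0.29, is smaller than that of C8-C3, 0.35. Of the two bonds drawn as multiple, the saddle point holds C8-N2 with a bond order of 2.06 at the transition state and C3-N5 with a bond order of 1.59. As a share of the whole change, C8-C3 stands at 37% of its change in bond order, and S4-N5 stands at 31% of its change in bond order. The two forming bonds have made 34% of their change in bond order on average, and the transition state is early. The sulfur end of partner A is traced by S4 with a charge of -0.05 e at the reactant end of the path and S4 with a charge of 0.17 e at the transition state.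

The setting, unless another is named: electronic energy, ωB97X-D/def2-SVP//B3LYP-D3(BJ)/def2-SVP, the gas phase, with a barrier measured from the separated molecules. How high is the saddle point? The climb comes out as a barrier of 10.8 kcal/mol at ωB97X-D/def2-SVP//B3LYP-D3(BJ)/def2-SVP in the gas phase, in electronic energy, above the separated molecules. What does it take to bend each partner into shape? The electronic distortion energy of partner B at B3LYP-D3(BJ)/def2-SVP in the gas phase, 12.1 kcal/mol, is smaller than that of partner A, 19.7 kcal/mol. Set against that cost is an electronic interaction energy of -25.5 kcal/mol between the two distorted partners at the transition state at B3LYP-D3(BJ)/def2-SVP in the gas phase. Where does the step end? Its end lies at a -44.7 kcal/mol reaction energy at ωB97X-D/def2-SVP//B3LYP-D3(BJ)/def2-SVP in the gas phase, in electronic energy, between the separate, relaxed molecules of the two sides.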